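The azide `C=CC[N:4]=[N+:1]=[N-:5]` carries an allyl group on N4, the nitrogen at one end of its chain of three nitrogens. N1 stands in the middle of that chain with a positive formal charge, and N5 at the far end has a negative formal charge and no substituent. The alkyne `c1coc([C:6]#[CH:9])c1` has a furan ring on C6, attached through the ring carbon next to the oxygen, and C9 at the other end of the triple bond carries a hydrogen.

What can these two molecules make? N4 and N5 are the ends of the azide, C6 and C9 are the ends of the alkyne, and two pairings are open. Two bonds form on each path, and the atoms N4, N1, N5, C6 and C9 close into a ring of five. The first pairing is drawn in `C=CC[N:4]=[N+:1]=[N-:5].c1coc([C:6]#[CH:9])c1>>C=CC[n:4]1[n:1][n:5][c:6](-c2ccco2)[cH:9]1`: N4-C9 forms and N5-C6 forms. The furan ring then stands on the carbon bonded to the terminal nitrogen in `C=CCn1cc(-c2ccco2)nn1`, and this is the substituted carbon at terminal nitrogen path. The second pairing is drawn in `C=CC[N:4]=[N+:1]=[N-:5].c1coc([C:6]#[CH:9])c1>>C=CC[n:4]1[n:1][n:5][cH:9][c:6]1-c1ccco1`: N4-C6 forms and N5-C9 forms. The furan ring then stands on the carbon bonded to the allyl-bearing nitrogen in `C=CCn1nncc1-c1ccco1`, and this is the substituted carbon at substituted nitrogen path.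

Which pairing should have the lower barrier? The forecaster judged that the allyl group would be neither strongly donating nor withdrawing. It mistook N5 for the nucleophilic end of the azide and N4 for the electrophilic end, though in an azide the substituted nitrogen is the nucleophilic end and the terminal nitrogen the electrophilic one. The forecaster thought that the furan ring would raise the occupied frontier orbital of the alkyne and concentrate its density on C9. From its mistaken view of the azide, the forecaster reasoned that the dominant orbital pairing would place N4 against C9 and N5 against C6. On the other path the allyl group and the furan ring should approach each other across a forming bond, at a small cost. The forecaster expected that the two effects would be small and would add to each other. The forecaster expected that the substituted carbon at terminal nitrogen path would have the lower barrier.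

Now the two barriers. Energies are given in electronic energy at ωB97M-V/def2-TZVP//B3LYP-D3(BJ)/def2-SVP in the gas phase and a barrier is counted from the separated molecules, unless something else is named. The blind forecast that the substituted carbon at terminal nitrogen path would have the lower barrier does not hold: the barrier in electronic energy above the separated molecules at ωB97M-V/def2-TZVP//B3LYP-D3(BJ)/def2-SVP in the gas phase on the substituted carbon at substituted nitrogen path, 18.9 kcal/mol, and that on the substituted carbon at terminal nitrogen path, 17.9 kcal/mol, are about the same.

What do the two transition states look like? On each path the reacting atoms form a ring of five atoms there. For the pairing that puts C6 on N5, the optimised structure has 2.15 Å for N4-C9 and 2.28 Å for N5-C6 at the transition state of the substituted carbon at terminal nitrogen path. To judge how far each bond has come, a measure of bonding is needed: by bond order is meant the Wiberg bond order in the IAO basis, at B3LYP-D3(BJ)/def2-SVP. N4-C9 and N5-C6 are about equally far along at the transition state of the substituted carbon at terminal nitrogen path.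

And the pairing that puts C6 on N4? Its optimised structure has 2.22 Å for N4-C6 and 2.14 Å for N5-C9 at the transition state of the substituted carbon at substituted nitrogen path. N5-C9 and N4-C6 are about equally far along at the transition state of the substituted carbon at substituted nitrogen path.

How far apart do the two barriers lie? The barrier in electronic energy above the separated molecules at ωB97M-V/def2-TZVP//B3LYP-D3(BJ)/def2-SVP in the gas phase of the substituted carbon at terminal nitrogen path and that of the substituted carbon at substituted nitrogen path lie 1.0 kcal/mol apart, which counts as about the same. The substituted carbon at terminal nitrogen path and the substituted carbon at substituted nitrogen path lie too close to name a winner.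

Where do the saddle points stand along the way from the separate molecules to the ring? The transition state is early in both paths. The two paths are about the same in the mean share of their change in bond order that the two forming bonds have made and the synchronicity, all at the transition state.

Now the products of the two pairings. The reaction energy in electronic energy between the separate, relaxed molecules of the two sides at ωB97M-V/def2-TZVP//B3LYP-D3(BJ)/def2-SVP in the gas phase on the substituted carbon at terminal nitrogen path, -77.0 kcal/mol, is lower than that on the substituted carbon at substituted nitrogen path, -75.6 kcal/mol.

One more pair of barriers remains. The barrier in electronic energy above the separated molecules at B3LYP-D3(BJ)/def2-SVP in the gas phase on the substituted carbon at terminal nitrogen path, 12.1 kcal/mol, is lower than that on the substituted carbon at substituted nitrogen path, 13.5 kcal/mol.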